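Seeing `Cc1[c:5]([CH:3]NC2=NC(=O)/C(=C/c3ccc(CC)o3)S2)ccc(C)c1.[CH2:2]=[CH:9]S(=O)(=O)c1ccccc1>>c1(C)cc[c:5](c(c1)C)[C@H:3](NC1=NC(=O)/C(=C/c2oc(cc2)CC)S1)[CH2:2][CH:9]S(c1ccccc1)(=O)=O`, the forecaster thought first of the radical at C3 and how widely it was spread. As drawn, the step is an attack of a carbon radical on an alkene that carries an acceptor group. In the drawing, a new bond joins C3 to C2, and C2-C9 becomes single.

The forecaster reasoned that the radical was delocalised into the dimethylaryl ring through C5 and into the lone pair of the neighbouring nitrogen. That stabilisation would be lost on addition, and the sulfonyl group should stabilise the new radical only weakly. The step should therefore be only moderately exothermic, and it should face a real barrier, larger than for a simple alkyl radical. The forecaster argued that polar effects should help. The radical was thought to be nucleophilic and the vinyl sulfone a good electron-poor acceptor, so some charge transfer should stabilise the transition state. That help was expected to be muted, because the nitrogen lone pair would be partly drawn into the electron-withdrawing thiazolone ring. The ortho methyl group might cost a little as C3 began to pyramidalise, and attack at the terminal C2 should keep that penalty small. The partners were expected to attract each other before reaction, and part of that attraction should remain at the saddle point. The forecaster pictured a reasonably early transition state, and the stabilised radical should shift it slightly later than for reactive radicals.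

A neural network potential named OrbMol v2 provided both geometries and energies. The zero is the complex of the two partners, with gas-phase electronic energy. The step faces a barrier of 13.0 kcal/mol. The blind guess of 11.0 kcal/mol for the barrier ended up 2.0 kcal/mol too low. Over the whole step the calculation places a -5.4 kcal/mol reaction energy, from one end of the path to the other. The start is one located arrangement of the partners, in one conformer, which need not be the lowest.

Now the bonds around the new link. The calculation returns a C2-C9 separation of 1.32 Å at the reactant end of the path and C3-C5 at 1.41 Å at the reactant end. Next come C2-C9 at 1.48 Å in the path's last minimum and C3-C5 at 1.51 Å at the path's product end, with the new bond as C3-C2 at 1.56 Å in the path's last minimum. Between these two pictures stand C2-C9 at 1.37 Å at the saddle point and C3-C5 at 1.45 Å in the transition state. The new bond there comes to C3-C2 at 2.12 Å in the transition structure. The forecast of 2.27 Å for C3-C2 proved 0.15 Å too long. The potential approximates ωB97M-V in def2-TZVPD.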